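`C[C@@H:6]1[CH2:3][C:1](CC#N)=[N:7]1>>C/[CH:6]=[N:7]/[C:1](CC#N)=[CH2:3]`

`CCO[C:1]1=[N:7][C@H:6](C)[CH2:3]1>>CCO[C:1](/[N:7]=[CH:6]/C)=[CH2:3]`

The pair shown is made of two reactions of a single class: each time, from left to right as drawn, a four-electron ring opening of a 1-azetine.

Both the cyanomethyl member and the ethoxy member have on the left-hand side the same four-membered ring of C1, N7, C6 and C3, with a methyl group on C6 and a double bond between C1 and N7. On the right-hand side of each stands an open chain: C3 is a methylene end on C1, and N7 joins C1 to C6. C3-C6 breaks, and the ring is gone. C3-C1 rises to a double bond, N7-C6 rises to a double bond, and C1-N7 drops to a single bond. The one group changed between the two members is the group on C1: a cyanomethyl group in the cyanomethyl member, an ethoxy group in the ethoxy member. On both sides it sits directly on C1, an atom whose bonds change, and C1 is bonded to C3, one end of the bond that breaks. The cyanomethyl group is attached through its methylene carbon, with the cyano group further off; the ethoxy group is attached through its oxygen, with the ethyl part further off.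

Reaction energies are ranked with their signs, the more negative being the lower, and not ranked at 1.0 kcal/mol or less apart; neither the kind of energy nor the medium changes: each number is an electronic reaction energy in the gas phase; one definition serves both members: right-hand side less left-hand side, taken between the reactant and the product, each at its lowest located minimum; the structures of reactants and products were optimised once, at B3LYP-D3(BJ)/def2-SVP, and both levels use them. The reaction energies at M06-2X/def2-TZVP are -5.5 kcal/mol (the cyanomethyl member) and 1.5 kcal/mol (the ethoxy member); the cyanomethyl member's reaction energy is the lower of the two, by 7.0 kcal/mol. For the reaction energy at ωB97M-V/def2-TZVP the calculation returns -3.7 kcal/mol for the cyanomethyl member and 3.5 kcal/mol for the ethoxy member; the difference comes to 7.2 kcal/mol, and the lower value belongs to the cyanomethyl member. Run the ethoxy member's reaction forwards and the cyanomethyl member's backwards, on paper: the energy of that exchange is the ethoxy member's reaction energy less the cyanomethyl member's. The shifts from M06-2X/def2-TZVP to ωB97M-V/def2-TZVP are +1.8 kcal/mol (the cyanomethyl member) and +2.0 kcal/mol (the ethoxy member): the difference goes from +7.0 kcal/mol to +7.2 kcal/mol, a change of 0.2 kcal/mol. For 399 counted pairs from 336 reactions of the class, a reaction energy shifts by 2.1 kcal/mol in the median, a difference by 0.2 kcal/mol (sizes only); eight in ten differences change by 0.6 kcal/mol at most; 296 pairs can be ranked at M06-2X/def2-TZVP, and at ωB97M-V/def2-TZVP the ranking is unchanged in 273, reversed in none and lost, as too close, in 23; this pair was itself counted for the class. Given a further pair from this class, take the difference at ωB97M-V/def2-TZVP to be its value at M06-2X/def2-TZVP: within 0.6 kcal/mol of that value eight times out of ten; of the 296 ranked pairs the ranking survives in 273; for a single reaction energy the median shift is 2.1 kcal/mol: at least twice a difference's 0.2 kcal/mol; what is measured is the change of level, not the error of either level. This pair's own difference changes by 0.2 kcal/mol between the two settings, within the rule's 0.6 kcal/mol; the cyanomethyl member stays the lower member, at M06-2X/def2-TZVP and at ωB97M-V/def2-TZVP.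

How often such an estimate holds was counted on some computed cases of the class; for further cases it may hold less often.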